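The reaction `C#[C:6][CH:8](C)[NH:2][C:1](C)=O>>[H]/[N:2]=[CH:8]/C.C#[C:6][C:1](C)=O` asks for one bond to be made, C1-C6, and two to be broken, C8-C6 and N2-C1. The steps of one class all share one pattern of changing bonds between the same elements; in this step a carbon-carbon bond forms, a carbon-carbon bond breaks, a carbon-nitrogen bond breaks and a carbon-nitrogen single bond becomes a double bond; the members are steps that start from one molecule, taken from two public data sets and computed anew. Membership goes by the changing bonds and by which of them share an atom, not by what else the molecule bears; the largest member has 10 non-hydrogen atoms. The reactant `C#[C:6][CH:8](C)[NH:2][C:1](C)=O` is a secondary amide with an acetyl group on nitrogen. N2 is its nitrogen, bonded to C1, to C8 and to one hydrogen. C1 is the carbonyl carbon of the acetyl group, and besides N2 it bears the oxygen and a methyl group. C8 is a saturated carbon that bears a hydrogen, a methyl group, N2 and the ethynyl group. C6 is the inner carbon of that ethynyl group, the one bonded to C8, and its triple bond runs to a terminal carbon with one hydrogen. At the saddle point C1, C6, C8 and N2 form a ring of four atoms. The ethynyl group passes from C8 to C1, and C8-N2 rises to a double bond. One molecule gives two: `[H]/[N:2]=[CH:8]/C`, an imine in which N2 and C8 are doubly bonded, and `C#[C:6][C:1](C)=O`, a ketone in which C1 bears the ethynyl group in place of N2. Geometries from B3LYP-D3(BJ)/def2-SVP; on them electronic energies in the gas phase, barriers from the minimum at the reactant end of the path. From M06-2X/def2-TZVP to ωB97M-V/def2-TZVP this step's barrier goes from 88.3 kcal/mol to 87.3 kcal/mol: by -1.0 kcal/mol. For that change the class's median is -0.3 kcal/mol over 162 steps computed alike; eight of ten lie between -1.4 kcal/mol and +1.0 kcal/mol; this step lies inside that span. A small median move, -0.3 kcal/mol: the allowance is what to mind; for a next step of this class computed alike, add the class's median to its barrier at M06-2X/def2-TZVP and allow 1.3 kcal/mol either way for the barrier at ωB97M-V/def2-TZVP: of the steps counted, eight of ten or more bear that out. If nothing is added, this step's barrier at M06-2X/def2-TZVP is 1.0 kcal/mol off the one at ωB97M-V/def2-TZVP; the sum with the median, 88.0 kcal/mol, is 0.7 kcal/mol off, within the allowance. The 162 steps counted include this step.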